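Which bonds have to be made and which are given up can be read, atom by atom, from the labels in `[CH2:3]=[S+:8][O-:6].C[C:1](C)=[CH:9]c1ncco1>>C[C:1]1(C)[CH2:3][S:8][O:6][C@@H:9]1c1ncco1`. As drawn, from left to right, this step is a 1,3-dipolar cycloaddition of a sulfine (a thiocarbonyl oxide) to an alkene. Two bonds form, C3-C1 and O6-C9. No atom pair loses its bond outright: C3-S8 drops to a single bond, and so does C1-C9. On the left stand two molecules. The sulfine is a chain of three heavy atoms, with a methylene end at C3, S8 in the middle, drawn with a positive charge, and O6 at the far end, drawn with a negative charge. The alkene has its double bond between C1 and C9. C1 bears two methyl groups; C9 bears one hydrogen and an oxazole ring, attached through the ring carbon that lies between nitrogen and oxygen. The new bond C3-C1 joins the methylene end of the sulfine to the carbon with the two methyl groups, and the new bond O6-C9 joins the oxygen of the sulfine to the carbon with the oxazole ring. On the right stands one molecule, a saturated five-membered ring holding sulfur and oxygen as neighbours, with no formal charge on any atom. C9 is a stereocentre in this molecule, drawn in one configuration. Both reaction energies are taken between the separate, relaxed molecules of the two sides, the reactant side's energy being taken off the product side's; everything here is at B3LYP-D3(BJ)/def2-SVP in the gas phase, the geometries and harmonic frequencies too; the class is one in which two molecules become one; each species counts as an ideal gas at 1 atm, 298.15 K. This step has an electronic reaction energy of -38.1 kcal/mol; in free energy it stands at -19.5 kcal/mol: a correction of +18.6 kcal/mol. +14.9 kcal/mol is the entropy term by itself: two freely moving molecules have become one, which trades translation and rotation for vibration; the remaining +3.7 kcal/mol of the correction comes from zero-point energy and thermal enthalpy. Leaving the class aside and counting all 22,021 computed steps in which two molecules become one, none larger than 28 non-hydrogen atoms, the median of the corrections is +18.1 kcal/mol and four in five fall between +16.1 kcal/mol and +19.7 kcal/mol; where no class is known, add 18.1 kcal/mol to the electronic reaction energy and keep a margin of 2.0 kcal/mol. The margin is too narrow for some kinds of joining, though, whose correction is only about 15 kcal/mol. Narrowed to this class (512 counted steps) the median correction is +18.6 kcal/mol and four in five fall between +17.7 kcal/mol and +19.7 kcal/mol; the step told here stands inside that range. With the class known, add 18.6 kcal/mol to a further step's electronic reaction energy to get the one in free energy, with a margin of 1.1 kcal/mol (how far that range reaches from its median); the two margins come from how far the corrections scatter; the error of the level itself is in neither. Worked on this step, the rule by the count of molecules gives -20.0 kcal/mol; computed: -19.5 kcal/mol; 0.5 kcal/mol apart, inside the count's margin of 2.0 kcal/mol. With the class's median, -38.1 kcal/mol plus 18.6 kcal/mol, the estimate for this step, -19.5 kcal/mol, meets the computed value to the tenth; of the two the class's rule lands nearer. A basis as small as def2-SVP describes oxidised sulfur poorly. This step's electronic reaction energy is better taken from ωB97M-V/def2-TZVP, which on the same geometries gives -31.0 kcal/mol.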